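Let us take this case from the drawing, and you can follow each atom with me. One partner is `C[C:4](N)=[N+:2]=[CH-:1]`. Its reacting chain runs C1, N2, C4: C1 is a terminal carbon that carries one hydrogen and a formal negative charge, N2 in the middle carries the formal positive charge, and C4 at the other end bears a methyl group and an amino group. The other partner is ethane, `C[CH3:9]`, where C9 is a carbon with a methyl neighbour and H9 is one of its own hydrogens. The product is `C[C:4](N)([N:2]=[CH2:1])[CH2:9]C`.

What has to happen to get there? Read it off the two drawings. C9-H9 breaks. C1-H9 forms, which turns C1 into a methylene end. C4-C9 forms, and C4 ends up with four substituents: the methyl group, the amino group, N2 and the new ethyl group. Drawn double at the start, C4-N2 drops to a single bond. Count the reacting atoms, C1, N2, C4, C9 and H9, and you see a ring of five atoms at the transition state.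

Now the open questions. Where on the path does the transition state lie? How far has each of the three bonds come there? Do the changes come in one stage or in several? And how high is the barrier?

Two conventions are needed for what comes next. On the bonding, by bond order is meant the Wiberg bond order in the IAO basis, by charge the IAO charge. On the energies, the level is B3LYP-D3(BJ)/def2-SVP in the gas phase and the energies are given in electronic energy, unless something else is named; a barrier is counted from the complex of the two partners.

Start at the reactant end and look at where H9 stands between its two carbons, and at the distance from C4 to C9. The calculation finds that at 1% of the stretch of the path in which the bonds change the electronic energy at B3LYP-D3(BJ)/def2-SVP in the gas phase is 11.0 kcal/mol above the complex of the two partners, with C1-H9 at 1.92 Å (bond order 0.07), C4-C9 at 2.80 Å (0.02), C9-H9 at 1.10 Å (0.89).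

Where is the top? According to the calculation, the transition state comes at 36% of the stretch of the path in which the bonds change. Keep your eye on H9 there, and on the gap between C4 and C9; the calculation finds that at 36% of the stretch of the path in which the bonds change the electronic energy at B3LYP-D3(BJ)/def2-SVP in the gas phase is 33.0 kcal/mol above the complex of the two partners, with C1-H9 at 1.35 Å (bond order 0.53), C4-C9 at 2.54 Å (0.27), C9-H9 at 1.45 Å (0.43). Which carbon holds H9 at that point? The bond orders say that C1-H9 and C9-H9 are about equally far along at the transition state. And the carbon-carbon bond? Here at the transition state, C1-H9 is further along than C4-C9. For the position as a whole, judged by how far the bond changes have come, the transition state is central.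

How high is it, then? The calculation gives a barrier of 33.0 kcal/mol in electronic energy above the complex of the two partners at B3LYP-D3(BJ)/def2-SVP in the gas phase. With the second method on the same geometry it gives a barrier of 35.3 kcal/mol in electronic energy above the complex of the two partners at ωB97M-V/def2-TZVP//B3LYP-D3(BJ)/def2-SVP in the gas phase.

You asked about stages as well. The calculation finds that along the path the bonds change in one stage.

What is left to look at is the product end, and there the bond to watch is the one between C4 and C9. The calculation finds that at 99% of the stretch of the path in which the bonds change the electronic energy at B3LYP-D3(BJ)/def2-SVP in the gas phase is -8.9 kcal/mol above the complex of the two partners, with C1-H9 at 1.10 Å (bond order 0.93), C4-C9 at 1.94 Å (0.83), C9-H9 at 2.26 Å (0.01).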